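In `CC(=O)OC[N+:8](=[CH2:1])[CH-:7][C:2](C)=[C:4](C)[CH3:10]>>CC(=O)OC[N:8]([CH3:1])/[CH:7]=[C:2](/C)[C:4](C)=[CH2:10]` the bond to be made is H10-C1 and the bond to be broken is H10-C10. The step drawn here, read from left to right, is a [1,6] shift of hydrogen from a methyl group, cis to the dipole on the far carbon of the vinyl group, to the methylene end of a vinyl azomethine ylide, giving an N-methyl-1-aminodiene. The reactant carries a formal positive charge on N8 and a formal negative charge on C7. N8 has a double bond to C1, a terminal methylene, and a single bond to C7; its third substituent is a methylene group joined to the oxygen of an acetate ester. C7 bears one hydrogen and is joined to C2. C2 bears a methyl group and has a double bond to C4. C4 bears two methyl groups, and one of them is C10, which holds H10. C10 and C1 are the two ends of a chain of six atoms: C10, C4, C2, C7, N8, C1. In the product C1 is a methyl group on a neutral N8, and N8-C1 drops to a single bond. C2-C7 rises to a double bond, C4-C2 drops to a single bond, and C10-C4 rises to a double bond, which makes C10 a terminal methylene. Both barriers are electronic energies in the gas phase, counted from the reactant at its lowest located minimum, on geometries from B3LYP-D3(BJ)/def2-SVP. +3.1 kcal/mol: by so much this step's barrier moves from B3LYP-D3(BJ)/def2-SVP, 2.0 kcal/mol, to ωB97M-V/def2-TZVP, 5.1 kcal/mol. In its class the 127 steps computed alike have a median move of +2.3 kcal/mol; eight of ten moves range from +1.2 kcal/mol to +3.3 kcal/mol: this step lies inside that span. The ωB97M-V/def2-TZVP barrier of a next step computed alike is estimated from its B3LYP-D3(BJ)/def2-SVP barrier by adding the class's median, and 1.1 kcal/mol is the allowance: no fewer than eight of ten counted steps lay within the allowance. With nothing added this step's barriers at B3LYP-D3(BJ)/def2-SVP and at ωB97M-V/def2-TZVP lie 3.1 kcal/mol apart; the median puts the sum at 4.3 kcal/mol, a distance of 0.8 kcal/mol: within the allowance. This step belongs to the 127 steps counted.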